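`CO[C:7](C)=[C:3]=O.CCC[CH:5]=[O:2]`

Two new bonds have to be made: C7-C5 and C3-O2. C7-C3 drops to a single bond, and C5-O2 drops to a single bond. The partners are the ketene `CO[C:7](C)=[C:3]=O` and the aldehyde `CCC[CH:5]=[O:2]`, and the product is `CCC[C@H:5]1[O:2][C:3](=O)[C@@:7]1(C)OC`. In the ketene, C7 carries a methyl group and a methoxy group, while C3 carries the oxygen that stays on as the carbonyl group. In the aldehyde, C5 carries the propyl chain. In the product, C5, C7, C3 and O2 make up a ring.

The saddle point and the minima on both sides were optimised at B3LYP-D3(BJ)/def2-SVP. Every other level here is a single point on those geometries: the atoms stay where they are and only the energy is worked out anew. A synthetic chemist usually meets one barrier at one level in a paper, whereas this saddle point has six energies to look at. How far does the barrier differ from level to level? And what becomes of the reaction energy on the same structures?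

Barriers are counted from the separated molecules; unless something else is named they are given in electronic energy, in the gas phase, at B3LYP-D3(BJ)/def2-SVP.

Start with the two levels whose names open like the geometry's own. Going from B3LYP-D3(BJ)/def2-SVP to B3LYP/6-31G(d)//B3LYP-D3(BJ)/def2-SVP, in electronic energy in the gas phase, raises the barrier, counted from the separated molecules, by 5.9 kcal/mol. The second of that pair keeps the name of the geometry's level whole and changes the basis set, and here going from B3LYP-D3(BJ)/def2-SVP to B3LYP-D3(BJ)/def2-TZVP//B3LYP-D3(BJ)/def2-SVP, in electronic energy in the gas phase, raises the barrier, counted from the separated molecules, by 3.5 kcal/mol. Three levels with other names remain. Beginning with the first of these, going from B3LYP-D3(BJ)/def2-SVP to M06-2X/6-311+G(d,p)//B3LYP-D3(BJ)/def2-SVP, in electronic energy in the gas phase, raises the barrier, counted from the separated molecules, by 5.7 kcal/mol. For the second, going from B3LYP-D3(BJ)/def2-SVP to PBE0-D3(BJ)/def2-TZVP//B3LYP-D3(BJ)/def2-SVP, in electronic energy in the gas phase, raises the barrier, counted from the separated molecules, by 1.3 kcal/mol. And for the third, going from B3LYP-D3(BJ)/def2-SVP to ωB97X-D/def2-SVP//B3LYP-D3(BJ)/def2-SVP, in electronic energy in the gas phase, raises the barrier, counted from the separated molecules, by 4.2 kcal/mol.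

Now the barriers themselves, in that same order. Keeping the structures of the saddle point and of the minima on both sides as B3LYP-D3(BJ)/def2-SVP gave them, the barrier in electronic energy above the separated molecules in the gas phase is 11.2 kcal/mol at B3LYP-D3(BJ)/def2-SVP, 17.1 kcal/mol at B3LYP/6-31G(d), 14.7 kcal/mol at B3LYP-D3(BJ)/def2-TZVP, 16.9 kcal/mol at M06-2X/6-311+G(d,p), 12.5 kcal/mol at PBE0-D3(BJ)/def2-TZVP and 15.4 kcal/mol at ωB97X-D/def2-SVP.

The reaction energies come from the same minima, and each level has its own value for them. The starting point is a reaction energy in electronic energy between the separate, relaxed molecules of the two sides at B3LYP-D3(BJ)/def2-SVP in the gas phase that comes to -42.7 kcal/mol. The two levels taken next show a reaction energy in electronic energy between the separate, relaxed molecules of the two sides at B3LYP/6-31G(d)//B3LYP-D3(BJ)/def2-SVP in the gas phase that comes to -36.8 kcal/mol and a reaction energy in electronic energy between the separate, relaxed molecules of the two sides at B3LYP-D3(BJ)/def2-TZVP//B3LYP-D3(BJ)/def2-SVP in the gas phase that comes to -36.0 kcal/mol. Among the three levels with other names come a reaction energy in electronic energy between the separate, relaxed molecules of the two sides at M06-2X/6-311+G(d,p)//B3LYP-D3(BJ)/def2-SVP in the gas phase that comes to -42.8 kcal/mol and a reaction energy in electronic energy between the separate, relaxed molecules of the two sides at PBE0-D3(BJ)/def2-TZVP//B3LYP-D3(BJ)/def2-SVP in the gas phase that comes to -45.2 kcal/mol. The third of them has a reaction energy in electronic energy between the separate, relaxed molecules of the two sides at ωB97X-D/def2-SVP//B3LYP-D3(BJ)/def2-SVP in the gas phase that comes to -48.7 kcal/mol.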